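`C[SiH:7](C)[C:6](c1ccc(Cl)cc1)=[O:5]`

The carbonyl carbon C6 of the reactant carries a para-chlorophenyl ring, the doubly bonded oxygen O5 and the silicon atom Si7. Si7 in turn bears two methyl groups and one hydrogen, while O5 has no other neighbour. The chlorine stands on the ring carbon opposite the one bound to C6. The step as drawn is `C[SiH:7](C)[C:6](c1ccc(Cl)cc1)=[O:5]>>C[SiH:7](C)[O:5][C:6]c1ccc(Cl)cc1`. As drawn, from left to right, this step is a 1,2-shift of silicon from carbon to oxygen in an acylsilane. On the right-hand side Si7 sits on O5, and C6 is left with two neighbours, the ring and O5. So Si7-O5 forms, Si7-C6 breaks and C6-O5 drops to a single bond, all in the same step.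

The forecaster reasoned that the affinity of silicon for oxygen would be the driving force of this step. The loss of the carbon-oxygen pi bond and the creation of a carbene centre at C6 should stand against it. The lone pair on O5 and the chlorophenyl ring should stabilise that centre considerably. The forecaster judged that help too small to repay a lost pi bond, and it concluded that the step would be clearly uphill. For the saddle point the forecaster pictured a three-membered arrangement with Si7 bridging between C6 and O5. Silicon should tolerate such bridging well, and the pi system of C6 and O5 should accept the migrating group. The barrier would then lie not far above the product.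

For all that follows, energies are given in electronic energy at ωB97M-V/def2-TZVP//B3LYP-D3(BJ)/def2-SVP in the gas phase, unless something else is named, and a barrier is counted from the reactant at its lowest located minimum. The climb to the saddle point comes out in the calculation as a barrier of 29.0 kcal/mol in electronic energy above the reactant at its lowest located minimum at ωB97M-V/def2-TZVP//B3LYP-D3(BJ)/def2-SVP in the gas phase. The blind forecast of 33.0 kcal/mol for the barrier in electronic energy above the reactant at its lowest located minimum at ωB97M-V/def2-TZVP//B3LYP-D3(BJ)/def2-SVP in the gas phase was 4.0 kcal/mol too high. A second starting point of the count gives a barrier of 29.0 kcal/mol in electronic energy above the minimum at the reactant end of the path at ωB97M-V/def2-TZVP//B3LYP-D3(BJ)/def2-SVP in the gas phase.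

Turning to the level of theory, keeping the structures of the saddle point and of the minima on both sides as B3LYP-D3(BJ)/def2-SVP gave them, the barrier in electronic energy above the reactant at its lowest located minimum in the gas phase is 36.0 kcal/mol at B3LYP-D3(BJ)/def2-SVP, 32.2 kcal/mol at B3LYP/6-31G(d), 32.3 kcal/mol at B3LYP-D3(BJ)/def2-TZVP, 29.2 kcal/mol at M06-2X/def2-TZVP and 29.0 kcal/mol at ωB97M-V/def2-TZVP. Measured against the level of the geometries, in electronic energy in the gas phase, the change from B3LYP-D3(BJ)/def2-SVP to B3LYP/6-31G(d)//B3LYP-D3(BJ)/def2-SVP lowers the barrier, counted from the reactant at its lowest located minimum, by 3.8 kcal/mol. Likewise, in electronic energy in the gas phase, the change from B3LYP-D3(BJ)/def2-SVP to B3LYP-D3(BJ)/def2-TZVP//B3LYP-D3(BJ)/def2-SVP lowers the barrier, counted from the reactant at its lowest located minimum, by 3.7 kcal/mol. On the same footing, in electronic energy in the gas phase, the change from B3LYP-D3(BJ)/def2-SVP to M06-2X/def2-TZVP//B3LYP-D3(BJ)/def2-SVP lowers the barrier, counted from the reactant at its lowest located minimum, by 6.8 kcal/mol.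

The step ends at a reaction energy of 23.7 kcal/mol in electronic energy between the minima at the two ends of the path at ωB97M-V/def2-TZVP//B3LYP-D3(BJ)/def2-SVP in the gas phase. The level of the geometries yields a reaction energy of 30.3 kcal/mol in electronic energy between the minima at the two ends of the path at B3LYP-D3(BJ)/def2-SVP in the gas phase. The separated molecules show a reaction energy of 23.7 kcal/mol in electronic energy between the separate, relaxed molecules of the two sides at ωB97M-V/def2-TZVP//B3LYP-D3(BJ)/def2-SVP in the gas phase. The blind forecast of 23.0 kcal/mol for the reaction energy in electronic energy between the separate, relaxed molecules of the two sides at ωB97M-V/def2-TZVP//B3LYP-D3(BJ)/def2-SVP in the gas phase was 0.7 kcal/mol too low, which counts as a hit.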